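I start with what the forecaster had in hand. It saw two drawn molecules, the product, and the bonds that change. It saw no energy, no length, no charge. I want to walk the same road and then check each stop.

The whole change is `CS[CH:4]=[C:6]=O.C1C[CH:5]=[CH:9]O1>>CS[C@@H:4]1[C:6](=O)[C@H:9]2OCC[C@@H:5]12`. To fix the names, partner A is `CS[CH:4]=[C:6]=O`, which bears C4 and C6, and partner B is `[CH:5]1=[CH:9]OCC1`, which bears C5 and C9. In partner A, C4 carries the methylthio group and a hydrogen. C6 is doubly bonded both to C4 and to the oxygen. In partner B, C9 is bonded to the oxygen of a five-membered ring. C5 is its doubly bonded neighbour, next to a methylene group. C4-C5 forms and C6-C9 forms, so a four-membered ring closes onto the five-membered one.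

Now the forecaster's reasoning. The forecaster reasoned that C6 would be the electrophilic site of partner A. It reasoned that the alkene would attack C6 while C4 would trail. The forecaster pictured C9 as able to carry a developing positive charge next to its oxygen, a mistake here because bonding of C9 to C6 would leave that charge on C5, and it thought that C6 would take on enolate character. In the forecaster's view the sulfur on C4 should steady the negative charge of that enolate. The C6-C9 contact was expected to be short at the saddle point. The C4-C5 gap was expected to stay long there, close to a mere contact of the two atoms. The forecaster judged the two partners to be well suited to each other, and it expected the climb from the complex to come out below that of a plain alkene with a simple ketene. With one bond expected to be advanced and the other hardly started, the forecaster concluded that the transition state would be central.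

I turn to the calculation, geometry before energy. I look at the ring-closing gap at the far end of partner A. The optimised saddle point has C4-C5 measuring 2.74 Å at the transition state. Here the forecast of 2.80 Å for C4-C5 was 0.06 Å too long, which counts as a hit. Next the bond at the carbonyl carbon. The same structure shows C6-C9 measuring 1.75 Å. On this length, the forecast of 2.05 Å for C6-C9 was 0.30 Å too long. For scale, I note where both distances end up: C4-C5 measuring 1.56 Å at the product end of the path and C6-C9 measuring 1.56 Å.

What moves at the saddle point? The structure has a single imaginary frequency of 276i cm-1. Within that motion, of the stretching of the two forming bonds in the imaginary mode, C6-C9 makes up 97%.

How far have the bonds come? A convention is needed: by bond order is meant the Wiberg bond order in the IAO basis, by charge the IAO charge. With that set, C6-C9 has covered 64% of the way to its product bond order at the transition state, and C4-C5 has covered 20% of the way to its product bond order. Over both, the two forming bonds have made 42% of their change in bond order on average. As to where the saddle point lies on the path, the blind forecast that the transition state would be central holds: the saddle point is central.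

Does charge pass between the partners? In the calculation, partner B has given up 0.20 e of charge at the transition state.

Now energy, and again a convention: what follows is electronic energy at B3LYP-D3(BJ)/def2-SVP in the gas phase wherever nothing else is named, with each barrier counted from the complex of the two partners. I ask what each partner pays to reach its shape at the saddle point. The answer is that the electronic distortion energy of partner A at B3LYP-D3(BJ)/def2-SVP in the gas phase, 29.3 kcal/mol, is larger than that of partner B, 12.3 kcal/mol. Against that stands an electronic interaction energy of -23.9 kcal/mol between the two distorted partners at the transition state at B3LYP-D3(BJ)/def2-SVP in the gas phase.

What do other functionals say on the same structures? One single-point check yields a barrier of 28.8 kcal/mol in electronic energy above the complex of the two partners at M06-2X/6-311+G(d,p)//B3LYP-D3(BJ)/def2-SVP in the gas phase. Another yields a barrier of 30.4 kcal/mol in electronic energy above the complex of the two partners at ωB97M-V/def2-TZVP//B3LYP-D3(BJ)/def2-SVP in the gas phase. The path ends with a reaction energy of -16.9 kcal/mol in electronic energy between the minima at the two ends of the path at B3LYP-D3(BJ)/def2-SVP in the gas phase.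

Now the height that was asked for. The climb comes out as a barrier of 24.2 kcal/mol in electronic energy above the complex of the two partners at B3LYP-D3(BJ)/def2-SVP in the gas phase. The blind forecast of 14.0 kcal/mol for the barrier in electronic energy above the complex of the two partners at B3LYP-D3(BJ)/def2-SVP in the gas phase was 10.2 kcal/mol too low.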